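Let us start at the board with what has to be made and what has to give way in `C/[N+:8]([O-:6])=[CH:1]/c1ccc(F)cc1.C/[CH:2]=[CH:4]\C=O>>C[N:8]1[O:6][C@@H:2](C)[C@@H:4](C=O)[C@@H:1]1c1ccc(F)cc1`: C1-C4 forms and O6-C2 forms. We see no bond vanish altogether from the drawing, but C1-N8 drops to a single bond, and C4-C2 drops to a single bond. On the left N8 carries a positive formal charge and O6 a negative one; on the right both atoms are neutral. The drawn product is a five-membered ring of N8, O6, C2, C4 and C1, where C1 bears the fluorophenyl ring, C4 bears the formyl group and C2 bears the methyl group.

The step drawn here, read from left to right, is a 1,3-dipolar cycloaddition of a nitrone to an alkene.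

The saddle point and the minima on both sides are optimised at B3LYP-D3(BJ)/def2-SVP in the gas phase, and every other level we use is a single point on those geometries. At the saddle point the reacting atoms form a ring of five atoms, and its shape is endo, with the formyl group s-cis to the reacting C4-C2 double bond. How high is the barrier at the geometry's own level, and how far does the number differ from level to level? We take the levels in turn, one under another on the board.

Unless something else is named, an energy here is an electronic energy at B3LYP-D3(BJ)/def2-SVP in the gas phase and a barrier is counted from the separated molecules. The calculation assigns this step a barrier of 5.5 kcal/mol at B3LYP-D3(BJ)/def2-SVP in the gas phase, in electronic energy, above the separated molecules. For the overall step we get a reaction energy of -23.7 kcal/mol at B3LYP-D3(BJ)/def2-SVP in the gas phase, in electronic energy, between the separate, relaxed molecules of the two sides.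

Next we strike out the dispersion term. That leaves a barrier of 15.8 kcal/mol at B3LYP/def2-SVP//B3LYP-D3(BJ)/def2-SVP in the gas phase, in electronic energy, above the separated molecules. The overall step now comes to a reaction energy of -15.2 kcal/mol at B3LYP/def2-SVP//B3LYP-D3(BJ)/def2-SVP in the gas phase, in electronic energy, between the separate, relaxed molecules of the two sides. At B3LYP-D3(BJ)/def2-SVP, in electronic energy, the D3(BJ) dispersion term lowers the barrier, counted from the separated molecules, by 10.3 kcal/mol.

Now we put the dispersion term back and turn to the basis set. This step then carries a barrier of 11.0 kcal/mol at B3LYP-D3(BJ)/def2-TZVP//B3LYP-D3(BJ)/def2-SVP in the gas phase, in electronic energy, above the separated molecules. The overall step stands at a reaction energy of -17.5 kcal/mol at B3LYP-D3(BJ)/def2-TZVP//B3LYP-D3(BJ)/def2-SVP in the gas phase, in electronic energy, between the separate, relaxed molecules of the two sides. Set against B3LYP-D3(BJ)/def2-SVP, B3LYP-D3(BJ)/def2-TZVP//B3LYP-D3(BJ)/def2-SVP raises the barrier, counted from the separated molecules, by 5.5 kcal/mol; both barriers are in electronic energy in the gas phase.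

Last on the board we change functional and basis set at once. Here the computed step has a barrier of 4.7 kcal/mol at M06-2X/6-31G(d)//B3LYP-D3(BJ)/def2-SVP in the gas phase, in electronic energy, above the separated molecules. The overall step comes to a reaction energy of -35.6 kcal/mol at M06-2X/6-31G(d)//B3LYP-D3(BJ)/def2-SVP in the gas phase, in electronic energy, between the separate, relaxed molecules of the two sides. Set against B3LYP-D3(BJ)/def2-SVP, M06-2X/6-31G(d)//B3LYP-D3(BJ)/def2-SVP moves the barrier, counted from the separated molecules, by 0.8 kcal/mol: the two values count as about the same; both barriers are in electronic energy in the gas phase. Outside that comparison, ωB97M-V/def2-TZVP, which benchmarks usually find more accurate, gives this step a barrier of 9.0 kcal/mol and a reaction energy of -31.7 kcal/mol on the same geometries.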